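The trimethylsilyl member: `C[C:9](C)=[C:6]=O.C[Si](C)(C)[C:5]#[CH:4]>>C[Si](C)(C)[C:5]1=[CH:4][C:6](=O)[C:9]1(C)C`. The chloro member: `C[C:9](C)=[C:6]=O.Cl[C:5]#[CH:4]>>C[C:9]1(C)[C:6](=O)[CH:4]=[C:5]1Cl`. The pair shown is made of two reactions of a single class: each time, from left to right as drawn, a [2+2] cycloaddition of a ketene with an alkyne to a cyclobutenone.

Both reactions share one left-hand partner, the ketene `C[C:9](C)=[C:6]=O`, in which C6 bears the oxygen and is double-bonded to C9, and C9 bears two methyl groups. The second molecule on the left-hand side is an alkyne, with hydrogen on C4 and a triple bond between C4 and C5: `C[Si](C)(C)[C:5]#[CH:4]` in the trimethylsilyl member and `Cl[C:5]#[CH:4]` in the chloro member. The right-hand side of each reaction is a single molecule, a cyclobutenone with C4, C5, C6 and C9 in its four-membered ring: `C[C:9]1(C)[C:6](=O)[CH:4]=[C:5]1[Si](C)(C)C` in the trimethylsilyl member and `C[C:9]1(C)[C:6](=O)[CH:4]=[C:5]1Cl` in the chloro member. Two bonds stand on the right-hand side that the left-hand side lacks: C9-C5 forms and C6-C4 forms. No pair of atoms loses its connection, but C9-C6 drops to a single bond and C4-C5 drops to a double bond. The one group that is changed is the group on C5, trimethylsilyl in one member and chloro in the other. On each side it sits directly on C5, an atom whose bonds change: on the left-hand side on an alkyne carbon, on the right-hand side on the ring carbon bonded to C9 and double-bonded to C4.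

Which member has the lower, that is the more negative, reaction energy is said only for differences above 1.0 kcal/mol; for both members the reaction energy is taken between the separate, relaxed molecules of the two sides, right-hand side less left-hand side; what is compared throughout is the reaction energy at B3LYP-D3(BJ)/def2-SVP in the gas phase; structures are not part of the comparison: reactants and products are those of B3LYP-D3(BJ)/def2-SVP, and so are the harmonic frequencies; in the free energies the temperature is 298.15 K and each molecule is an ideal gas at 1 atm; where two molecules become one, the free motion of two is traded for vibration in one, and the entropy so lost puts the reaction energy in free energy above the electronic one. In electronic energy the trimethylsilyl member shows a reaction energy of -39.9 kcal/mol, the chloro member one of -55.1 kcal/mol; the two differ by 15.2 kcal/mol, with the chloro member the lower. The trimethylsilyl member's reaction energy in free energy amounts to -24.5 kcal/mol, the chloro member's to -40.0 kcal/mol; the two differ by 15.5 kcal/mol, with the chloro member the lower. Subtracting the trimethylsilyl member's reaction energy from the chloro member's gives the energy of a formal exchange: the chloro member's reaction forwards, the trimethylsilyl member's backwards. On going from electronic energy to free energy the reaction energy of the trimethylsilyl member shifts by +15.4 kcal/mol, the one of the chloro member by +15.1 kcal/mol; that takes the difference from -15.2 kcal/mol to -15.5 kcal/mol: a change of 0.3 kcal/mol. The count for this class covers 83 pairs built from 74 reactions: the median shift of a reaction energy is 15.9 kcal/mol in size, the median change of a difference 0.7 kcal/mol; eight in ten differences change by 1.4 kcal/mol or less; 77 pairs can be ranked in electronic energy, and in free energy the ranking is unchanged in 70, reversed in none and lost, as too close, in 7; the pairs counted for the class include this pair. If a further pair from the class is to be judged, carry the difference in electronic energy over unchanged; eight times out of ten the difference in free energy lies within 1.4 kcal/mol of that; of the 77 ranked pairs the ranking survives in 70; single reaction energies are shifted at least twice as much, 15.9 kcal/mol against 0.7 kcal/mol in the median; the counts compare one setting with the other and give no verdict on the harmonic treatment. Held against that rule, this pair's difference changes by 0.3 kcal/mol, within the rule's 1.4 kcal/mol; the ranking is the same both times: the chloro member lies lower in electronic energy and in free energy.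

How often such an estimate holds was counted on some computed cases of the class; for further cases it may hold less often.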